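What the forecaster could see was the drawing and little else: the two structures, the bonds that change, the level and the medium. It saw no number from the calculation, neither an energy nor a distance. The drawing is this: `C/[N:7]=[N+:4](\C)[N-:3]C(=O)C(F)(F)F.C[C:2]#[C:1]c1ncco1>>C[N:7]1[N:4](C)[N:3](C(=O)C(F)(F)F)[C:1](c2ncco2)=[C:2]1C`. As drawn, from left to right, this step is a 1,3-dipolar cycloaddition of an azimine to an alkyne. Partner A is `C/[N:7]=[N+:4](\C)[N-:3]C(=O)C(F)(F)F`, which bears N3, N4 and N7, and partner B is `C[C:2]#[C:1]c1ncco1`, which bears C1 and C2.

Read the drawing the way you would read any scheme before setting up a reaction. In partner A the three nitrogens lie in a chain. N3 carries the trifluoroacetyl group and the negative formal charge, N4 carries a methyl group and the positive formal charge, and N7 carries a methyl group. N7 is drawn doubly bonded to N4. In partner B, C1 and C2 are the two carbons of the triple bond. C1 bears the oxazole ring and C2 bears a methyl group. Two bonds form, N7-C2 and N3-C1. In the product N7-N4 is drawn single and C2-C1 is drawn double. The product is drawn with a five-membered ring that holds three nitrogens and two carbons.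

The forecaster reasoned that N7 would be the electron-rich end of the dipole because it carried only a methyl group. It reasoned that the trifluoroacetyl group would pull the lone pair of N3 into its carbonyl and that N3 would be the less reactive end. The forecaster expected a nucleophile to approach C2, since charge developing at C1 could spread into the oxazole ring. The forecaster concluded that these two preferences should coincide, with N7 reaching toward C2. It expected N7-C2 to be the shorter of the two partial bonds at the saddle point, and it expected N3-C1 to be somewhat longer. Both were expected to be still long. The forecaster judged that the transition state would be central in character. The forecaster thought that an azimine should be a reactive dipole. It reasoned that the acyl group would temper N3 and that the alkyne would be only weakly activated. The forecaster concluded that the barrier should be set by that balance.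

Now to the calculation, starting with the two new bonds at the top of the climb. The optimised structure has N7-C2 at 2.03 Å at the transition state; the forecast of 2.18 Å for N7-C2 is 0.15 Å longer than the calculated value and counts as a hit. On the other side of the ring, the calculation has N3-C1 at 2.30 Å. The forecast of 2.32 Å for N3-C1 is 0.02 Å longer than the calculated value and counts as a hit. For scale, the finished ring has N7-C2 at 1.41 Å at the product end of the path and N3-C1 at 1.43 Å.

How far have the bonds come at that point? By bond order is meant the Wiberg bond order in the IAO basis, by charge the IAO charge, at B3LYP-D3(BJ)/def2-SVP. The two new bonds carry a bond order of 0.40 for N7-C2 at the transition state and a bond order of 0.24 for N3-C1. The two old bonds in the partners carry a bond order of 1.33 for N7-N4 and a bond order of 2.32 for C2-C1. N7-C2 stands at 37% of its change in bond order, and N3-C1 stands at 24% of its change in bond order. On average the two forming bonds stand at 30% of their change in bond order, and the calculation gives a synchronicity of 0.78 at the transition state. The blind forecast that the transition state would be central does not hold: the transition state is early.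

What else does the path tell a chemist? The path has a single stage. Between the two molecules, the calculation assigns a net charge of 0.00 e on partner A at the transition state and a net charge of 0.00 e on partner B at the transition state. At the acylated nitrogen it has -0.36 e on N3 at the reactant end of the path and -0.27 e on N3 at the transition state. At the other end of the chain it has -0.17 e on N7 at the reactant end of the path and -0.16 e on N7 at the transition state.

That leaves the energy, the thing anyone planning this reaction asks about. Barriers are counted from the complex of the two partners; unless something else is named they are given in electronic energy, in the gas phase, at ωB97M-V/def2-TZVP//B3LYP-D3(BJ)/def2-SVP. Over the step as drawn, the path comes with a reaction energy in electronic energy between the minima at the two ends of the path at ωB97M-V/def2-TZVP//B3LYP-D3(BJ)/def2-SVP in the gas phase that comes to -44.3 kcal/mol.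

Does the choice of solvent matter for the climb? Going from the gas phase to the SMD (solvation model based on density) continuum model of acetonitrile at B3LYP-D3(BJ)/def2-SVP, in electronic energy, lowers the barrier, counted from the complex of the two partners, by 2.0 kcal/mol. For the other solvent on the list, going from the gas phase to the SMD (solvation model based on density) continuum model of toluene at B3LYP-D3(BJ)/def2-SVP, in electronic energy, moves the barrier, counted from the complex of the two partners, by 1.0 kcal/mol, which counts as about the same.

How high is the climb itself, and how much does it depend on the method? The barrier in electronic energy above the complex of the two partners in the gas phase, always with the saddle point and the minima on both sides as optimised at B3LYP-D3(BJ)/def2-SVP, comes to 24.4 kcal/mol at B3LYP-D3(BJ)/def2-SVP, 24.8 kcal/mol at B3LYP/6-31G(d), 27.3 kcal/mol at M06-2X/6-311+G(d,p), 22.9 kcal/mol at PBE0-D3(BJ)/def2-SVP and 27.2 kcal/mol at ωB97M-V/def2-TZVP. The blind forecast of 17.0 kcal/mol for the barrier in electronic energy above the complex of the two partners at ωB97M-V/def2-TZVP//B3LYP-D3(BJ)/def2-SVP in the gas phase lies 10.2 kcal/mol under the calculated value.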